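`C[SiH:4](C)[O:3]/[CH:8]=[CH:5]\[CH:1]=[N:6]\c1cccc(Cl)c1`

Oxygen O3 carries a dimethylsilyl group: silicon Si4 with two methyl groups and one hydrogen on it. At the other end of the molecule, nitrogen N6 carries a chlorophenyl group with the chlorine meta to the nitrogen. Between O3 and N6 run three carbons, each with one hydrogen: C8, C5 and C1. The reaction as drawn is `C[SiH:4](C)[O:3]/[CH:8]=[CH:5]\[CH:1]=[N:6]\c1cccc(Cl)c1>>C[SiH:4](C)[N:6](c1cccc(Cl)c1)/[CH:1]=[CH:5]\[CH:8]=[O:3]`.

Start on the left. O3 is bonded to C8, and C8 has a double bond to C5. C5 has a single bond to C1, and C1 has a double bond to N6. So the reactant is a silyl ether of an enol at one end and an imine at the other, joined through C5 and C1. As drawn, O3 and C1 stand cis on the double bond between C8 and C5, and the chlorophenyl group stands trans to C5 across the double bond between C1 and N6.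

Now the right side. Si4 sits on N6, which carries three groups: the silicon, the chlorophenyl group and C1. O3 now bonds to C8 alone, as the oxygen of an aldehyde. Nothing has come in and nothing has left: the two sides are isomers, and the methyl groups, the hydrogen on silicon and the chlorine stay where they were.

What has to happen can be read from the two drawings. N6-Si4 forms and O3-Si4 breaks, so the silicon changes partner from one end of the chain to the other. Along the chain, C1-C5 rises to a double bond and C8-O3 rises to a double bond, while N6-C1 drops to a single bond and C5-C8 drops to a single bond. All of this happens in the same step. How high is the pass for it?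

Each number in a solvent rests on single points at the gas-phase geometries, in electronic energy at B3LYP-D3(BJ)/def2-SVP, and is set against the gas phase; the barrier is counted from the minimum at the reactant end of the path; up to 0.5 kcal/mol counts as about the same. The calculation gives the shift of Si4 from O3 to N6 a barrier of 7.5 kcal/mol in the gas phase. For acetonitrile, the conductor-like model lowers the barrier by 0.9 kcal/mol; SMD lowers it by 0.9 kcal/mol. For toluene, the conductor-like model lowers the barrier by 0.4 kcal/mol; SMD lowers it by 0.3 kcal/mol: both count as about the same as in the gas phase. Acetonitrile and toluene leave the barrier about where the other does, 0.5 kcal/mol apart, both in the conductor-like model. Charges are IAO charges. The labelled atoms are the silicon Si4, the oxygen O3, the nitrogen N6 and the chain carbons C8, C5 and C1: at them N6-Si4 forms, O3-Si4 breaks, C1-C5 and C8-O3 rise to double bonds, and N6-C1 and C5-C8 drop to single bonds. Signs aside, the labelled atoms bear about as much charge at the transition state as at the reactant end of the path. In every 100 steps computed alike whose labelled atoms bear about as much charge, signs aside, at the transition state, acetonitrile in the conductor-like model lowers the barrier in 48, raises it in 17 and leaves it about the same in 35: this step belongs to the 48 with the lower barrier; in SMD acetonitrile lowers this step's barrier.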